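Start with what sits on the atoms you care about. In `[BH3-:8][NH3+:3]` boron B8 is joined to nitrogen N3, with three hydrogens on each, and the drawing puts a formal negative charge on B8 and a formal positive charge on N3. In `C1CC[C:6](=[O:5])C1`, cyclopentanone, the carbonyl carbon C6 is a member of a five-membered ring, with a methylene group on either side and a double bond to oxygen O5. As drawn, neither C6 nor O5 bears a hydrogen. The whole reaction as drawn is `[BH3-:8][NH3+:3].C1CC[C:6](=[O:5])C1>>[BH2:8][NH2:3].C1CC[CH:6]([OH:5])C1`. As drawn, from left to right, this step is a transfer of two hydrogens from an amine borane to a carbonyl group.

Which hydrogens move? The hydrogen counts on the labelled atoms tell you. H3 is one of the three hydrogens on N3, and H8 is one of the three on B8. The other four hydrogens on those two atoms stay where they are. Now look at where the two named hydrogens arrive. H8 goes to the carbonyl carbon and H3 goes to the carbonyl oxygen. So H8-C6 forms and H3-O5 forms, while B8-H8 breaks and H3-N3 breaks: you count two bonds formed and two broken in this one step. C6-O5 drops to a single bond. And the ring? None of its four methylene carbons has a bond that changes, and it keeps its five members. What is new in the products? In `[OH:5][CH:6]1CCCC1`, C6 bears the former H8 and a hydroxyl group built from O5 and the former H3. In `[BH2:8][NH2:3]`, B8 and N3 bear two hydrogens each and carry no formal charges.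

The geometries come from B3LYP-D3(BJ)/def2-SVP; the barriers, electronic energies in the gas phase, count from the separated molecules. +3.5 kcal/mol: by so much this step's barrier moves from B3LYP-D3(BJ)/def2-SVP, 2.7 kcal/mol, to B3LYP-D3(BJ)/def2-TZVP, 6.2 kcal/mol. The class's own record, 41 steps computed alike: a median move of +3.6 kcal/mol, eight of ten from +3.1 kcal/mol to +4.0 kcal/mol: this step lies inside that span. What to allow for on a next step of this class computed alike: 0.5 kcal/mol around the barrier at B3LYP-D3(BJ)/def2-SVP with the class's median added, as in eight of ten or more of these steps. This step's own sum, 6.3 kcal/mol, misses its barrier at B3LYP-D3(BJ)/def2-TZVP by 0.1 kcal/mol: within the allowance; with nothing added the two barriers lie 3.5 kcal/mol apart; this step is itself among the 41 steps counted.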